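The bonds to be made and broken can be read from the labelled reaction: `C/[N+:7]([CH2-:8])=[CH:1]/C#N.CS[C:2]#[CH:5]>>CS[C:2]1=[CH:5][C@H:1](C#N)[N:7](C)[CH2:8]1`. The step drawn here, read from left to right, is a 1,3-dipolar cycloaddition of an azomethine ylide to an alkyne.

Two bonds have to be made, C1-C5 and C8-C2, and no bond is drawn as breaking outright. The drawing also asks for changes of order: C5-C2 is a triple bond in the alkyne and stands as a double bond in the product, and C1-N7 is a double bond in the ylide and stands as a single bond in the product.

Take the two partners one at a time. The ylide, `[CH2-:8]/[N+:7](C)=[CH:1]\C#N`, has three reacting atoms in a row, C1, N7 and C8, with N7 at the centre. N7 carries a formal positive charge and a methyl group, and it is double-bonded to C1. C8 is a methylene end with a formal negative charge. C1 holds one hydrogen and a cyano group, and that group is joined directly to this reacting carbon.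

The alkyne, `[CH:5]#[C:2]SC`, has C2 and C5 as the two carbons of its triple bond. C2 carries a methylthio group, attached through sulfur, and C5 carries a hydrogen. The sulfur therefore sits directly on one reacting carbon, and the other reacting carbon is the open end of the alkyne.

The labels say which end goes to which. C1, the carbon with the cyano group, joins C5, the carbon with the hydrogen. C8, the methylene end, joins C2, the carbon with the sulfur.

The product, `CS[C:2]1=[CH:5][C@H:1](C#N)[N:7](C)[CH2:8]1`, holds a five-membered ring of four carbons and one nitrogen. Going round that ring from the nitrogen, N7 still has its methyl group and now has no formal charge. C8 stands between N7 and C2 as a ring methylene. C2 keeps the methylthio group and is double-bonded to C5, which keeps its hydrogen. C1 stands between C5 and N7 with its hydrogen and its cyano group, and it is now a stereocentre, drawn as one configuration.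

A bond's progress is the share made of its change in Wiberg bond order from end to end of the path; the energies, electronic, in the gas phase, at B3LYP-D3(BJ)/def2-SVP, count from the complex of the two partners. 5.0 kcal/mol up to the saddle point, -68.5 kcal/mol from end to end of the path. The saddle point has C1-C5 at 2.46 Å (bond order 0.22) and C8-C2 at 2.43 Å (bond order 0.22). On the mean the two forming bonds have come 21% of their way at the saddle point; the 123 steps of its class computed alike show a median of 21%, eight of ten between 15% and 23%: this step lies inside that span. Cut in two at their median reaction energy, -67.2 kcal/mol, these steps part so: the more downhill half has its saddle points at a median of 19%, the other half at 22%: in this class the bonds have come less far at the saddle points of the more downhill steps; this step is of the more downhill half. Three classes, computed alike and ordered by their median reaction energies, each with that median and, behind it, the median of how far the bonds have come at its saddle points: this step's class, 123 steps: -67.2 kcal/mol, 21%; a four-electron ring opening of a 2H-oxete, 209 steps: -27.6 kcal/mol, 48%; a [1,7]-sigmatropic hydrogen shift, 67 steps: -3.7 kcal/mol, 49%.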